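`FC(F)(F)c1cccc([CH2:1][OH:4])c1.C/[CH:9]=[N:3]/C`

The bonds to be made and broken run between the named atoms C1, O4, H4, H1, C9 and N3 of `FC(F)(F)c1cccc([CH2:1][OH:4])c1.C/[CH:9]=[N:3]/C>>FC(F)(F)c1cccc([CH:1]=[O:4])c1.C[CH2:9][NH:3]C`. The step drawn here, read from left to right, is an uncatalysed transfer of two hydrogens from an alcohol to an imine. The alcohol, `[OH:4][CH2:1]c1cccc(C(F)(F)F)c1`, is a benzene ring with two substituents meta to each other: a trifluoromethyl group and the carbon C1. Beyond its bond to the ring, C1 carries O4, H1 and one further hydrogen, and O4 carries H4. The imine, `C/[CH:9]=[N:3]/C`, has a double bond between C9 and N3, with its two methyl groups drawn trans across it. C9 carries one of these methyl groups and one hydrogen, and N3 carries the other methyl group and no hydrogen. H1 passes from C1 to C9: the H1-C1 bond breaks and the new H1-C9 bond forms. H4 passes from O4 to N3: the O4-H4 bond breaks and the new H4-N3 bond forms. C1-O4 rises to a double bond. In the aldehyde, `[O:4]=[CH:1]c1cccc(C(F)(F)F)c1`, C1 is the carbonyl carbon and bears the ring and one hydrogen. C9-N3 drops to a single bond. In the amine, `C[CH2:9][NH:3]C`, N3 bears its methyl group, the former H4 and C9, while C9 bears its methyl group, its original hydrogen and the former H1. The barriers told here are electronic energies, all at B3LYP-D3(BJ)/def2-SVP; each barrier stands above the separated molecules; a solvent model enters by single points alone, on the geometries optimised in the gas phase. For this step the calculation gives a barrier of 15.9 kcal/mol in the gas phase and of 16.7 kcal/mol in a conductor-like polarizable continuum model of toluene, and the shift is +0.8 kcal/mol. Taking the 167 counted steps of the class together, the shifts centre on a median of +0.8 kcal/mol, with eight of ten inside +0.4 kcal/mol to +1.1 kcal/mol; this step, itself counted, lies within that span. Turning to a further step of this class, to get the barrier in the conductor-like model of toluene, add 0.8 kcal/mol to the one in the gas phase; the margin on that is 0.4 kcal/mol, the farthest that the span runs from its median; such a margin leaves the continuum model's own error aside. Put to this step, the rule gives 15.9 kcal/mol plus 0.8 kcal/mol, or 16.7 kcal/mol: to the tenth the barrier computed in the conductor-like model of toluene; the barrier in the gas phase, left as it is, lies 0.8 kcal/mol from the value computed in the conductor-like model of toluene. On the same geometries the more reliable ωB97M-V/def2-TZVP gives this step a gas-phase barrier of 26.3 kcal/mol.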